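In `[CH:2]#[N+:3][NH-:8].c1csc([CH:6]=[O:1])c1>>c1csc([C@@H:6]2[NH:8][N:3]=[CH:2][O:1]2)c1` two bonds have to be made, C2-O1 and N8-C6, and nothing is broken outright. On the left stand `C#[N+][NH-]` and `O=Cc1cccs1`. The step drawn here, read from left to right, is a 1,3-dipolar cycloaddition of a nitrile imine to a carbonyl group.

Start with the nitrile imine, a chain of three heavy atoms. C2 is its carbon end: it carries one hydrogen and is tied to N3 by a triple bond. N3 is the middle atom of the chain, drawn with a formal plus charge and bearing no hydrogen. N8 is the other end, bearing one hydrogen and a formal minus charge, and the link between N3 and N8 is drawn as a single line on both sides of the arrow. Those two hydrogens are the only substituents on the chain.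

The partner is a thiophene ring with an aldehyde group on the ring carbon next to sulfur. C6 is the aldehyde carbon: it bears one hydrogen and the thiophene ring, and O1 is joined to it by a double bond. The thiophene ring is drawn the same on both sides of the arrow.

The ends of the chain meet the ends of the carbonyl group: C2 bonds to O1, and N8 bonds to C6. C2-N3 drops from a triple to a double bond, and O1-C6 drops to a single bond. The formal charges on N3 and N8 are absent from the drawn product. New in it is a five-membered ring closed through O1, C2, N3, N8 and C6. C6 is now a stereocentre, carrying its hydrogen, the thiophene ring, O1 and N8, while C2 and N8 each keep their hydrogen.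

Both barriers are electronic energies in the gas phase, counted from the separated molecules, on geometries from B3LYP-D3(BJ)/def2-SVP. At B3LYP-D3(BJ)/def2-SVP this step's barrier is 6.2 kcal/mol, at B3LYP-D3(BJ)/def2-TZVP 9.0 kcal/mol: a move by +2.8 kcal/mol. In its class, 39 steps computed alike, the same change comes to +2.9 kcal/mol in the median and to between +2.4 kcal/mol and +4.7 kcal/mol in eight of ten: this step lies inside that span. What to allow for on a next step of this class computed alike: 1.8 kcal/mol around the barrier at B3LYP-D3(BJ)/def2-SVP with the class's median added, as in eight of ten or more of these steps. For this step the sum is 9.1 kcal/mol and the barrier at B3LYP-D3(BJ)/def2-TZVP 9.0 kcal/mol: 0.1 kcal/mol apart, within the allowance; with nothing added the two barriers lie 2.8 kcal/mol apart; this step is one of the 39 steps counted.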